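Notes to self on the fragmentation of `C[NH:6][NH:9][CH2:2][C:1](C)=O`. On seeing the structures, the forecaster thought of a hydrogen shift tied to a carbon-carbon cleavage, all inside one small cyclic array. What can be read off the drawing is this. H6 sits on N6, the nitrogen that carries a methyl group. N6 is bonded to N9, N9 to the methylene carbon C2, and C2 to the carbonyl carbon C1. In the labelled reaction, `C[C:1](=O)[CH2:2][NH:9][NH:6]C>>C/[N:6]=[NH+:9]/[CH2-:2].C[CH:1]=O`, the N6-H6 bond breaks, the C1-H6 bond forms and the C2-C1 bond breaks. One product is `C[CH:1]=O`, which takes C1 and H6 with it. The other is `[CH2-:2]/[NH+:9]=[N:6]/C`, drawn with a negative formal charge on C2, a positive one on N9 and a double bond between N9 and N6. The reacting atoms H6, N6, N9, C2 and C1 close a ring of five atoms at the transition state.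

Now the forecaster's reasoning, kept brief. The forecaster reasoned that a ring this small would bend the angle at the moving hydrogen away from linear, and that this bending should cost energy. It reasoned that the carbonyl carbon would be a poor place to receive a hydrogen. The forecaster argued that the charge-separated fragment left over should get no help from a surrounding medium, so the product side was expected to lie above the reactant. From that the forecaster inferred that the saddle point should look like the products. For the barrier, the forecaster thought of other cramped internal hydrogen transfers coupled to carbon-carbon cleavage and expected a value of that kind. For the hydrogen itself, the forecaster pictured both partial bonds stretched, and it guessed the same length for the forming one as for the breaking one.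

On to the optimised geometry, starting with the hydrogen. The new bond to carbon is where I look at once: the saddle point has C1-H6 at 1.23 Å at the transition state, against C1-H6 at 1.12 Å at the product end of the path. The blind forecast of 1.35 Å for C1-H6 at the transition state came out 0.12 Å too long, which counts as a hit. The other side of the hydrogen is the bond to nitrogen. The calculation starts from N6-H6 at 1.02 Å at the reactant end of the path and arrives at N6-H6 at 1.65 Å at the transition state. As for that distance, the forecast of 1.35 Å for N6-H6 came out 0.30 Å too short. The carbon-carbon bond belongs in these notes as well. The path goes from C2-C1 at 1.53 Å at the reactant end of the path to C2-C1 at 1.84 Å at the transition state.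

How far has each bond come in terms of bond order? A convention before anything else: bond orders are Wiberg bond orders in the IAO basis and charges are IAO charges, at B3LYP-D3(BJ)/def2-SVP. For the two bonds to hydrogen, C1-H6 has made 72% of its change in bond order at the transition state, and N6-H6 has made 73% of its change in bond order. For the cleaving skeleton bond, C2-C1 has made 39% of its change in bond order. The sequence on the way is worth writing down too: along the path N6-H6 and C1-H6 change together, and along the path C2-C1 lags behind N6-H6. On average the three forming and breaking bonds stand at 61% of their change in bond order at the transition state. Where on the path the saddle point sits: the blind forecast that the transition state would be late holds: this is a late transition state.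

The two nitrogen bonds that only shift in order show an N9-N6 bond order of 1.34 at the transition state and a C2-N9 bond order of 1.15.

Finally the energies. The convention, stated one time for these notes: energies are given in electronic energy at ωB97M-V/def2-TZVP//B3LYP-D3(BJ)/def2-SVP in the gas phase, unless something else is named, and a barrier is counted from the minimum at the reactant end of the path. The two ends of the path are separated by a 40.2 kcal/mol reaction energy in electronic energy between the minima at the two ends of the path at ωB97M-V/def2-TZVP//B3LYP-D3(BJ)/def2-SVP in the gas phase. For the climb I keep two numbers from the same geometries. One functional yields a barrier in electronic energy above the minimum at the reactant end of the path at M06-2X/def2-TZVP//B3LYP-D3(BJ)/def2-SVP in the gas phase that comes to 67.7 kcal/mol. The reference value for these notes is a barrier in electronic energy above the minimum at the reactant end of the path at ωB97M-V/def2-TZVP//B3LYP-D3(BJ)/def2-SVP in the gas phase that comes to 67.2 kcal/mol. The blind forecast of 49.0 kcal/mol for the barrier in electronic energy above the minimum at the reactant end of the path at ωB97M-V/def2-TZVP//B3LYP-D3(BJ)/def2-SVP in the gas phase came out 18.2 kcal/mol too low.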